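Which groups sit on the reacting atoms? The step as drawn is `N#[C:9][O:7][C:4](=O)[NH2:1]>>O=[C:4]=[O:7].N#[C:9][NH2:1]`. The reactant is one open-chain molecule. C4 is a carbonyl carbon that bears the amino nitrogen N1, and its remaining single bond goes to O7. O7 links C4 to C9, the carbon of a cyano group.

What changes in this step is this: a carbon-nitrogen bond forms, a carbon-nitrogen bond breaks, a carbon-oxygen bond breaks and a carbon-oxygen single bond becomes a double bond; the class of this step holds steps that start from one molecule, taken from two public data sets and computed anew, that share one pattern of such changes with it. The class takes in which changing bonds share an atom and leaves out all else in a structure; in size the members go up to 10 non-hydrogen atoms.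

Which bonds change between these labelled atoms? Two bonds break: C4-N1, which takes the amino nitrogen off the carbonyl carbon, and O7-C9, which takes the cyano carbon off the linking oxygen. One bond forms: N1-C9 joins the amino nitrogen to the cyano carbon. C4-O7 rises to a double bond.

What do the reacting atoms make at the saddle point? N1, C4, O7 and C9 form a ring of four atoms, and each of the four changing bonds is a side of it. Outside that ring stand the two hydrogens on N1, the carbonyl oxygen on C4 and the cyano nitrogen on C9.

What is new in the products? C9 now bears the amino group, in cyanamide. C4 now bears two doubly bound oxygens, one of them O7, in carbon dioxide.

B3LYP-D3(BJ)/def2-SVP, gas phase, for energies, geometries and harmonic frequencies alike; in this class one molecule passes through the saddle point, and both barriers count from the minimum at the reactant end of the path. The energy that vibrations keep at absolute zero, the zero-point energy, differs between starting point and saddle point: that difference is added to the electronic barrier. -0.6 kcal/mol: that is the correction of this step, whose barrier is 51.2 kcal/mol in electronic energy and 50.6 kcal/mol with zero-point energy. Over 123 counted steps of the class: a median correction of -1.9 kcal/mol, -2.9 kcal/mol to -1.2 kcal/mol for four in five; this step's correction lies over that range. The rule to carry over: electronic barrier less 1.9 kcal/mol gives the barrier with zero-point energy, within 1.0 kcal/mol for at least four in five counted steps. Here: 51.2 kcal/mol less 1.9 kcal/mol leaves 49.3 kcal/mol, against 50.6 kcal/mol computed: 1.3 kcal/mol apart, outside the margin.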